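In `C=[CH:9][OH:6].CC(O)[C:2](N)=[O:1]>>C=[CH:9][O:1][C:2](N)(C(C)O)[OH:6]` the bonds to be made are C2-O6 and O1-C9, the bond to be broken is C9-O6, and C2-O1 drops to a single bond. Two carbon-oxygen bonds form, a carbon-oxygen bond breaks and a carbon-oxygen double bond becomes a single bond: this pattern the step shares with the other members of its class, steps that start from two molecules, all from a public data set, all recomputed alike. Membership goes by the changing bonds and by which of them share an atom, not by what else the molecules bear; the largest member has 10 non-hydrogen atoms.

One partner, `C=[CH:9][OH:6]`, is vinyl alcohol. C9 is its oxygen-bearing alkene carbon: it carries one hydrogen, a double bond to a methylene end and the hydroxyl oxygen O6, and O6 carries one hydrogen. The other partner, `CC(O)[C:2](N)=[O:1]`, is lactamide, a primary amide with a hydroxyl group on the carbon next to the carbonyl. Its carbonyl carbon C2 carries the amino group, the hydroxyethyl group and the double bond to O1, and O1 has no other neighbour. At the saddle point the reacting atoms C2, O1, C9 and O6 form a ring of four atoms. In the product `C=[CH:9][O:1][C:2](N)([OH:6])C(C)O`, C2 is a saturated carbon bearing the nitrogen of the amino group, the hydroxyethyl group, O6 as a hydroxyl group and O1. O1 is now an ether oxygen joining C2 to the vinyl carbon C9.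

Barriers from the separated molecules, in electronic energy, in the gas phase, on geometries optimised at B3LYP-D3(BJ)/def2-SVP. From B3LYP/def2-SVP to B3LYP-D3(BJ)/def2-SVP this step's barrier goes from 71.9 kcal/mol to 66.8 kcal/mol: by -5.1 kcal/mol. Over 102 steps of the class, computed alike, that change has a median of -4.5 kcal/mol; its middle eight tenths run from -6.0 kcal/mol to -3.7 kcal/mol: this step lies inside that span. The barrier at B3LYP/def2-SVP with the class's median added came within 1.5 kcal/mol of the barrier at B3LYP-D3(BJ)/def2-SVP in eight of ten or more of these steps: allow for as much on a next step of the class. If nothing is added, this step's barrier at B3LYP/def2-SVP is 5.1 kcal/mol off the one at B3LYP-D3(BJ)/def2-SVP; once the median is added the distance is 0.6 kcal/mol (the sum: 67.4 kcal/mol): within the allowance. This step is one of the 102 steps counted.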